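Question: how high is the barrier of the step below, how long are its breaking bonds at the transition state, and how central is that transition state? The forecaster could see the structures and the bonds that change, and it could see no number from the calculation. The step as drawn is `CC(=O)[CH2:3][C@H:8](C(F)(F)F)[O:9][CH:6]=[O:2]>>CC(=O)/[CH:3]=[CH:8]/C(F)(F)F.[O:9]=[CH:6][OH:2]`. As drawn, from left to right, this step is an ester pyrolysis (syn elimination of an acid from a carboxylic or carbonic ester).

The structures can be read directly. C3 carries the acetyl group and H3, and it is joined to C8. C8 carries the trifluoromethyl group and O9. O9 belongs to the formate group, whose carbon C6 holds the carbonyl oxygen O2. H3-O2 forms, and H3-C3 and C8-O9 break. C3-C8 rises to a double bond, O9-C6 rises to a double bond, and C6-O2 drops to a single bond. At the transition state the reacting atoms form a ring of six atoms. That ring is s-cis: the non-reacting carbonyl group on C3 has its oxygen on the same side of its bond to C3 as the forming double bond C3-C8.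

The forecaster reasoned that the acetyl group on C3 would make H3 acidic and would stabilize negative charge at C3. The hydrogen transfer should then be well advanced, with H3-C3 stretched well past its normal length. The forecaster argued that the trifluoromethyl group on C8 would destabilize positive charge at C8 as C8-O9 let go. That bond should lag behind the hydrogen transfer. For the barrier, the forecaster reasoned that a strong carbon-hydrogen bond and a carbon-oxygen bond would both break in one step with only partial compensation from the forming bonds. It expected the acetyl group to lower the barrier relative to a plain alkyl formate, and it thought the trifluoromethyl group would raise it again. The forecaster concluded that the transition state would be central.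

Now the calculation. Energies are given in electronic energy at ωB97M-V/def2-TZVP//B3LYP-D3(BJ)/def2-SVP in the gas phase and a barrier is counted from the reactant at its lowest located minimum, unless something else is named. The climb comes out as a barrier of 45.6 kcal/mol above the reactant at its lowest located minimum, in electronic energy at ωB97M-V/def2-TZVP//B3LYP-D3(BJ)/def2-SVP in the gas phase. The blind forecast of 40.0 kcal/mol for the barrier in electronic energy above the reactant at its lowest located minimum at ωB97M-V/def2-TZVP//B3LYP-D3(BJ)/def2-SVP in the gas phase lies 5.6 kcal/mol under the calculated value. For the whole step the calculation has a reaction energy that comes to 17.8 kcal/mol between the separate, relaxed molecules of the two sides, in electronic energy at ωB97M-V/def2-TZVP//B3LYP-D3(BJ)/def2-SVP in the gas phase. The path runs in one stage.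

Next, the geometry of the breaking bonds. The path starts with H3-C3 at 1.10 Å at the reactant end of the path and reaches H3-C3 at 1.50 Å at the transition state. The forecast of 1.38 Å for H3-C3 is 0.12 Å shorter than the calculated value. The carbon-oxygen bond goes from C8-O9 at 1.43 Å at the reactant end of the path to C8-O9 at 1.77 Å at the transition state. The forecast of 2.05 Å for C8-O9 is 0.28 Å longer than the calculated value. For the forming bond the saddle point has H3-O2 at 1.14 Å, and the path ends with H3-O2 at 0.98 Å at the product end of the path. The optimised saddle point also has an angle H3-C3-C8-O9 of -5° at the transition state.

The electronic structure comes next, and bond orders are Wiberg bond orders in the IAO basis and charges are IAO charges, at B3LYP-D3(BJ)/def2-SVP. At the saddle point the calculation has an H3-O2 bond order of 0.51 at the transition state. The bond order of C8-O9 at the transition state, 0.52, is larger than that of H3-C3, 0.31. The three bonds of the ring that change their order without being made or broken show a C3-C8 bond order of 1.25 at the transition state, an O9-C6 bond order of 1.47 and a C6-O2 bond order of 1.44. The migrating hydrogen carries a charge of 0.16 e on H3 at the reactant end of the path and a charge of 0.31 e on H3 at the transition state. The receiving oxygen has a charge of -0.44 e on O2 at the reactant end of the path and a charge of -0.40 e on O2 at the transition state. The departing oxygen has a charge of -0.33 e on O9 at the reactant end of the path and a charge of -0.36 e on O9 at the transition state.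

How far along is the transition state? H3-O2 stands at 64% of its change in bond order, and H3-C3 stands at 67% of its change in bond order. C8-O9 stands at 43% of its change in bond order. At the transition state, H3-C3 and H3-O2 are about equally far along. At the transition state, H3-C3 is further along than C8-O9. On average the three forming and breaking bonds stand at 58% of their change in bond order at the transition state. The blind forecast that the transition state would be central holds: the transition state is central.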